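Look at the two substrates as drawn. One partner is `C[C:10](=[O:5])[C:3](=[C:1]=[O:7])c1cccnc1` in the 3-pyridyl member and `C[C:10](=[O:5])[C:3](=[C:1]=[O:7])CC(C)C` in the isobutyl member. The other partner in both is `[CH:2]#[C:4]OC`. In the ketene half, C1 carries O7 and is joined to C3, and C3 also holds the acetyl carbon C10, whose oxygen is O5. In the alkyne, C4 bears the methoxy group and C2 bears a hydrogen.

Two bonds form: C1-C4 and O5-C2. As drawn, O5-C10 drops to a single bond, C3-C1 drops to a single bond, C2-C4 drops from a triple to a double bond, and C10-C3 rises to a double bond. The drawn products are six-membered rings with one oxygen in the ring.

The one change is the group on C3, a 3-pyridyl ring or an isobutyl chain. C3 forms no new bond of its own, but it stands right next to C1, where a new bond forms, and next to C10.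

The forecaster reasoned that the ring nitrogen would withdraw electrons and lower the acceptor orbital of the ketene. The forecaster thought this would make C1 a better partner for C4. The flat ring should stay clear of the incoming alkyne. The forecaster expected the isobutyl group to be a weak donor that would make C1 less electrophilic. Its branched chain might brush against the incoming alkyne. The forecaster concluded that both effects would point the same way; it expected the 3-pyridyl member to have the lower barrier, and it guessed a size for the gap.

Barriers are counted from the separated molecules; unless something else is named they are given in electronic energy, in the gas phase, at ωB97M-V/def2-TZVP//B3LYP-D3(BJ)/def2-SVP. As to the order of the two members, the blind forecast that the 3-pyridyl member would have the lower barrier holds: the barrier in electronic energy above the separated molecules at ωB97M-V/def2-TZVP//B3LYP-D3(BJ)/def2-SVP in the gas phase for the isobutyl member, 27.3 kcal/mol, is higher than that for the 3-pyridyl member, 25.5 kcal/mol. The blind forecast of 1.5 kcal/mol for the gap by which the 3-pyridyl member would lie below the other, both barriers taken in electronic energy above the separated molecules at ωB97M-V/def2-TZVP//B3LYP-D3(BJ)/def2-SVP in the gas phase, came out 0.3 kcal/mol too small, which counts as a hit. Set member against member, the barrier in electronic energy above the separated molecules at ωB97M-V/def2-TZVP//B3LYP-D3(BJ)/def2-SVP in the gas phase of the isobutyl member lies 1.8 kcal/mol above that of the 3-pyridyl member.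

Now the transition states. The changed group sits on the neighbour of C1. The bond to ask about is C1-C4. C1-C4 at the transition state of the 3-pyridyl member, 2.01 Å, is shorter than that bond at the transition state of the isobutyl member, 2.07 Å.

Then comes O5-C2, the other new bond. The optimised structures have 2.20 Å for O5-C2 and 2.01 Å for C1-C4 at the transition state of the 3-pyridyl member, against 2.18 Å for O5-C2 and 2.07 Å for C1-C4 at the transition state of the isobutyl member.

What about progress along each bond? Bond orders are Wiberg bond orders in the IAO basis, at B3LYP-D3(BJ)/def2-SVP. At the transition state of the 3-pyridyl member, C1-C4 is further along than O5-C2. The two members are about the same in the O5-C2 distance, the share of its change in bond order that O5-C2 has made and the share of its change in bond order that C1-C4 has made, all at the transition state. For the place of the saddle point on the path, the transition state is early in both members.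

The step ends at the ring products, `COc1coc(C)c(-c2cccnc2)c1=O` and `COc1coc(C)c(CC(C)C)c1=O`. The reaction energy in electronic energy between the separate, relaxed molecules of the two sides at ωB97M-V/def2-TZVP//B3LYP-D3(BJ)/def2-SVP in the gas phase for the 3-pyridyl member, -62.6 kcal/mol, and that for the isobutyl member, -61.9 kcal/mol, are about the same.

One more pair of barriers remains, taken from the method that supplied the geometries. The barrier in electronic energy above the separated molecules at B3LYP-D3(BJ)/def2-SVP in the gas phase for the 3-pyridyl member, 19.1 kcal/mol, is lower than that for the isobutyl member, 20.8 kcal/mol.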